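How high is the barrier in `Clc1ccc([N:7]=[N+:4]=[N-:9])cc1.OC[C:5]#[CH:1]>>OC[c:5]1[n:9][n:4][n:7](-c2ccc(Cl)cc2)[cH:1]1`, and what does its transition state look like?

The forecaster's first thought on seeing these structures was that the hydroxymethyl group would activate the alkyne only weakly. Let us set out the structures with that thought in mind, and then follow the reasoning through.

As drawn, from left to right, this step is a 1,3-dipolar cycloaddition of an azide to an alkyne.

Partner A is `[N-:9]=[N+:4]=[N:7]c1ccc(Cl)cc1`, which bears N4, N7 and N9, and partner B is `[CH:1]#[C:5]CO`, which bears C1 and C5.

Look at the chain of three nitrogens in partner A. N7 is bonded to the chlorophenyl ring, N4 stands in the middle, and N9 is the free end. In partner B, C1 carries the hydrogen and C5 carries the hydroxymethyl group. Two bonds form, N7-C1 and N9-C5. The product has a ring of five atoms, with the chlorophenyl ring on N7 and the hydroxymethyl group on C5.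

Now you can follow the forecaster, who saw only this much. The forecaster reasoned that neither partner was strongly polarized. It reasoned that the frontier-orbital gap would stay large. It thought the chloro group would lower the energy of the azide's orbitals somewhat and help only slightly. The forecaster concluded that the large gap should govern the height of the barrier.

Then it turned to the two new bonds. The forecaster mistook N9 for the more nucleophilic end of the azide, which is in fact the substituted nitrogen, N7. It expected C5 to be the more electrophilic alkyne carbon. It reasoned that the aryl ring on N7 would hold N7 back from C1. The forecaster concluded that N9-C5 should be the shorter of the two forming bonds.

Last came the position of the transition state. The forecaster reasoned that a strongly exothermic step should reach its transition state before the midpoint. It expected the bonds to be well extended there and expected an early transition state.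

Now to the calculation, and we take the same questions in the same order. Unless something else is named, an energy here is an electronic energy with zero-point energy at ωB97M-V/def2-TZVP on geometries from B3LYP-D3(BJ)/def2-SVP in the gas phase and a barrier is counted from the complex of the two partners.

Let us begin with a reference point that lets you split the climb into parts. Starting from the two molecules apart, the calculation gives a barrier of 11.9 kcal/mol above the separated molecules, in electronic energy at B3LYP-D3(BJ)/def2-SVP in the gas phase. Taken apart into its contributions, the 19.2 kcal/mol of electronic energy to distort partner A, the 7.7 kcal/mol of electronic energy to distort partner B and the electronic interaction energy of -15.0 kcal/mol between them add up to the barrier of 11.9 kcal/mol in electronic energy above the separated molecules at B3LYP-D3(BJ)/def2-SVP in the gas phase. Now for the number your question asks about, which is a barrier of 24.2 kcal/mol above the complex of the two partners, in electronic energy with zero-point energy at ωB97M-V/def2-TZVP//B3LYP-D3(BJ)/def2-SVP in the gas phase. The blind forecast of 25.0 kcal/mol for the barrier in electronic energy with zero-point energy above the complex of the two partners at ωB97M-V/def2-TZVP//B3LYP-D3(BJ)/def2-SVP in the gas phase turned out 0.8 kcal/mol too high, which counts as a hit.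

Beyond the saddle point, the whole path carries a reaction energy of -63.8 kcal/mol between the minima at the two ends of the path, in electronic energy with zero-point energy at ωB97M-V/def2-TZVP//B3LYP-D3(BJ)/def2-SVP in the gas phase. As for its course, the path has a single stage, and the saddle point has a single imaginary frequency of 401i cm-1.

Next we go to the geometry of that saddle point, one bond at a time. The optimised structure has N7-C1 measuring 2.21 Å at the transition state. The forecast of 2.30 Å for N7-C1 turned out 0.09 Å too long, which counts as a hit. The second new bond appears in the same structure, with N9-C5 measuring 2.16 Å. The forecast of 2.15 Å for N9-C5 turned out 0.01 Å too short, which counts as a hit. For scale, the path ends with N7-C1 measuring 1.37 Å at the product end of the path and N9-C5 measuring 1.37 Å.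

The remaining question is the look of the transition state, and bond orders speak to it. Bond orders are Wiberg bond orders in the IAO basis and charges are IAO charges, at B3LYP-D3(BJ)/def2-SVP. The new bonds stand at a bond order of 0.27 for N7-C1 at the transition state and a bond order of 0.30 for N9-C5. The old framework shows a bond order of 1.44 for N7-N4, a bond order of 2.09 for N4-N9 and a bond order of 2.54 for C1-C5. Comparing the two new bonds, at the transition state, N9-C5 and N7-C1 are about equally far along, and the saddle point has a synchronicity of 0.97 at the transition state. Measured against the whole path, the two forming bonds have made 22% of their change in bond order on average at the transition state. The blind forecast that the transition state would be early holds: the saddle point is early.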